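Let me read the drawings. The first reaction is `C1CC[CH:8]=[N+:5]([O-:7])C1.COCC[C:1]#[CH:9]>>COCC[C:1]1=[CH:9][C@H:8]2CCCC[N:5]2[O:7]1`. I see the nitrone `[O-:7][N+:5]1=[CH:8]CCCC1`: a six-membered ring with C8 double-bonded to N5, and O7 on N5. N5 carries the plus charge and O7 the minus charge. The alkyne `[CH:9]#[C:1]CCOC` has hydrogen on C9 and a chain on C1. That chain runs through two methylene carbons to an ether oxygen, and a methyl group ends it. The second reaction is `C1CC[CH:8]=[N+:5]([O-:7])C1.FC(F)(F)OC[C:1]#[CH:9]>>FC(F)(F)OC[C:1]1=[CH:9][C@H:8]2CCCC[N:5]2[O:7]1`. Its nitrone is the same. Its alkyne `[CH:9]#[C:1]COC(F)(F)F` has the same C9 and C1, and the chain on C1 is one methylene carbon bearing the trifluoromethoxy group.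

I commit to the bonds. C8-C9 forms. O7-C1 forms. C8-N5 drops to a single bond, and C1-C9 drops from a triple to a double bond. C1, C9, C8, N5 and O7 make up a new five-membered ring.

The one change sits on the chain attached to C1, an atom that takes a new bond. In the methoxymethyl member two saturated carbons stand between C1 and the ether oxygen. In the trifluoromethoxy member one saturated carbon stands between C1 and its oxygen.

What would one expect from this? The forecaster reasoned that a more electron-poor triple bond should lower the barrier. The forecaster judged the pull of the methoxymethyl chain on the alkyne to be weak. The trifluoromethoxy group should deplete both C1 and C9 from one saturated carbon away. The forecaster expected the trifluoromethoxy member to have the lower barrier. It reasoned that the difference would be purely inductive. It also guessed a figure for the gap.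

Now the barriers. The level is ωB97M-V/def2-TZVP//B3LYP-D3(BJ)/def2-SVP in the gas phase, the energies are given in electronic energy and a barrier is counted from the separated molecules, unless something else is named. The blind forecast that the trifluoromethoxy member would have the lower barrier holds: the barrier in electronic energy above the separated molecules at ωB97M-V/def2-TZVP//B3LYP-D3(BJ)/def2-SVP in the gas phase for the methoxymethyl member, 14.9 kcal/mol, is higher than that for the trifluoromethoxy member, 5.4 kcal/mol. The barrier in electronic energy above the separated molecules at ωB97M-V/def2-TZVP//B3LYP-D3(BJ)/def2-SVP in the gas phase of the trifluoromethoxy member lies 9.5 kcal/mol below that of the methoxymethyl member. On the size of that gap, the blind forecast of 1.5 kcal/mol for the gap by which the trifluoromethoxy member would lie below the other, both barriers taken in electronic energy above the separated molecules at ωB97M-V/def2-TZVP//B3LYP-D3(BJ)/def2-SVP in the gas phase, came out 8.0 kcal/mol too small.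

I turn to the two transition states. The charges are IAO charges and the bond orders are of Wiberg's kind, in the IAO basis, at B3LYP-D3(BJ)/def2-SVP. The transition state is early in both members.

The chain hangs on C1. I ask about O7-C1, then about C8-C9. I add the charges on the reacting atoms. The two members are about the same in the share of its change in bond order that C8-C9 has made, the share of its change in bond order that O7-C1 has made, the charge on C8, the charge on O7 and the charge on C1, all at the transition state.

Next comes C9, the terminal alkyne carbon. The charge on C9 at the transition state of the methoxymethyl member, -0.30 e, is more negative than that at the transition state of the trifluoromethoxy member, -0.27 e.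

Where does each step end? The reaction energy in electronic energy between the separate, relaxed molecules of the two sides at ωB97M-V/def2-TZVP//B3LYP-D3(BJ)/def2-SVP in the gas phase for the trifluoromethoxy member, -53.0 kcal/mol, is lower than that for the methoxymethyl member, -48.7 kcal/mol.

One more look at the two barriers. The barrier in electronic energy above the separated molecules at B3LYP-D3(BJ)/def2-SVP in the gas phase for the methoxymethyl member, 9.1 kcal/mol, is higher than that for the trifluoromethoxy member, 0.5 kcal/mol.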